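A student asks: when this diazo compound meets this trifluoromethyl alkyne, which atoms bond to which, and how high is the barrier each way?

Let us start with the drawings, and take our time over them. One molecule is `C[C:2](c1ccccc1)=[N+:9]=[N-:1]`. Its carbon C2 carries a methyl group and a phenyl group, and it is double-bonded to N9, which is joined in turn to the end nitrogen N1. The other molecule is `FC(F)(F)[C:5]#[CH:3]`. Its triple bond runs between C3, which carries a hydrogen, and C5, which carries the trifluoromethyl group.

Each end of the chain, C2 and N1, needs a new bond to one carbon of the triple bond, so a five-membered ring closes. That can happen in two ways. One way is `C[C:2](c1ccccc1)=[N+:9]=[N-:1].FC(F)(F)[C:5]#[CH:3]>>C[C@:2]1(c2ccccc2)[N:9]=[N:1][C:5](C(F)(F)F)=[CH:3]1`, where C2-C3 and N1-C5 form. Call it the substituted carbon at nitrogen path: C5 ends up bonded to N1. The other way is `C[C:2](c1ccccc1)=[N+:9]=[N-:1].FC(F)(F)[C:5]#[CH:3]>>C[C@@:2]1(c2ccccc2)[N:9]=[N:1][CH:3]=[C:5]1C(F)(F)F`, where C2-C5 and N1-C3 form. Call it the substituted carbon at carbon path: C5 ends up bonded to C2. On both paths C2-N9 drops to a single bond and C3-C5 drops to a double bond.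

From these structures the forecaster reasoned that the diazo compound would donate electrons into the alkyne. It reasoned that the filled orbital would be concentrated on C2. The forecaster thought that the empty orbital of the alkyne would have its larger lobe on C3. The forecaster argued that a bond between C2 and C5 would join the two most substituted centres. The forecaster expected that the substituted carbon at nitrogen path would have the lower barrier.

The level is ωB97M-V/def2-TZVP//B3LYP-D3(BJ)/def2-SVP in the gas phase, the energies are given in electronic energy and a barrier is counted from the separated molecules, unless something else is named. The blind forecast that the substituted carbon at nitrogen path would have the lower barrier does not hold: the barrier in electronic energy above the separated molecules at ωB97M-V/def2-TZVP//B3LYP-D3(BJ)/def2-SVP in the gas phase on the substituted carbon at nitrogen path, 9.5 kcal/mol, and that on the substituted carbon at carbon path, 9.8 kcal/mol, are about the same. Put as a gap, the barrier in electronic energy above the separated molecules at ωB97M-V/def2-TZVP//B3LYP-D3(BJ)/def2-SVP in the gas phase of the substituted carbon at carbon path and that of the substituted carbon at nitrogen path lie 0.3 kcal/mol apart, which counts as about the same. The substituted carbon at nitrogen path and the substituted carbon at carbon path lie too close to name a winner.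

Now let us go to the transition states, where the reacting atoms form a ring of five atoms on each path. How far have the new bonds come there? Bond orders are Wiberg bond orders in the IAO basis, at B3LYP-D3(BJ)/def2-SVP. Take the path that pairs C2 with C3. C2-C3 has covered 29% of the way to its product bond order at the transition state of the substituted carbon at nitrogen path, and N1-C5 has covered 21% of the way to its product bond order. Now take the path that pairs C2 with C5. C2-C5 has covered 26% of the way to its product bond order at the transition state of the substituted carbon at carbon path, and N1-C3 has covered 25% of the way to its product bond order. At the transition state of the substituted carbon at carbon path, C2-C5 and N1-C3 are about equally far along.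

Set the two saddle points side by side. The mean share of their change in bond order that the two forming bonds have made at the transition state of the substituted carbon at nitrogen path, 25%, and that at the transition state of the substituted carbon at carbon path, 25%, are about the same. The transition state is early in both paths. The synchronicity at the transition state of the substituted carbon at carbon path, 0.99, is larger than that at the transition state of the substituted carbon at nitrogen path, 0.85.

Each path ends in a five-membered ring, `C[C@@]1(c2ccccc2)C=C(C(F)(F)F)N=N1` on one and `C[C@@]1(c2ccccc2)N=NC=C1C(F)(F)F` on the other. The reaction energy in electronic energy between the separate, relaxed molecules of the two sides at ωB97M-V/def2-TZVP//B3LYP-D3(BJ)/def2-SVP in the gas phase on the substituted carbon at nitrogen path, -57.8 kcal/mol, and that on the substituted carbon at carbon path, -57.8 kcal/mol, are about the same.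

Finally, look at the barriers with the method that built the geometries: the barrier in electronic energy above the separated molecules at B3LYP-D3(BJ)/def2-SVP in the gas phase on the substituted carbon at nitrogen path, 7.0 kcal/mol, is higher than that on the substituted carbon at carbon path, 5.8 kcal/mol.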